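In `C=[C:1]([O:3]C)[C:6](C)=[C:8](O)O`, C1 carries a terminal methylene group and the methoxy oxygen O3, and it is joined by a single bond to C6. C6 bears a methyl group and is doubly bonded to C8, which holds two hydroxyl groups. The product `C=[C:1]=[C:6](C)[C:8](O)(O)[O:3]C` has the methoxy group on C8 beside the two hydroxyl groups, while C1 stands in the middle of two cumulated double bonds. Reading one structure against the other gives the changes. C1-O3 breaks. C8-O3 forms. C8-C6 drops to a single bond. C1-C6 rises to a double bond. The methoxy group thus moves from one end of the three-carbon unit C1, C6, C8 to the other. At the saddle point the reacting atoms C1, C6, C8 and O3 form a ring of four atoms. The saddle point and the minima on both sides were optimised at B3LYP-D3(BJ)/def2-SVP in the gas phase; every other level enters as a single point on those structures.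

How high is the climb to this four-membered arrangement, and how does the number depend on the level named with it? One convention comes ahead of the energies: what follows is electronic energy at B3LYP-D3(BJ)/def2-SVP in the gas phase wherever nothing else is named, with each barrier counted from the minimum at the reactant end of the path. For the methoxy shift the calculation finds a barrier of 72.9 kcal/mol in electronic energy above the minimum at the reactant end of the path at B3LYP-D3(BJ)/def2-SVP in the gas phase. The energy between the two ends of the path comes out as a 21.4 kcal/mol reaction energy in electronic energy between the minima at the two ends of the path at B3LYP-D3(BJ)/def2-SVP in the gas phase.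

What does the same treatment give once the dispersion term is left out? The single points yield a barrier of 72.9 kcal/mol in electronic energy above the minimum at the reactant end of the path at B3LYP/def2-SVP//B3LYP-D3(BJ)/def2-SVP in the gas phase. In electronic energy in the gas phase, the change from B3LYP-D3(BJ)/def2-SVP to B3LYP/def2-SVP//B3LYP-D3(BJ)/def2-SVP moves the barrier, counted from the minimum at the reactant end of the path, by 0.0 kcal/mol, which counts as about the same. The companion value is a 21.2 kcal/mol reaction energy in electronic energy between the minima at the two ends of the path at B3LYP/def2-SVP//B3LYP-D3(BJ)/def2-SVP in the gas phase.

Two further levels remain, each taken in turn. For the next of them the computed value is a barrier of 74.0 kcal/mol in electronic energy above the minimum at the reactant end of the path at M06-2X/def2-TZVP//B3LYP-D3(BJ)/def2-SVP in the gas phase. In electronic energy in the gas phase, the change from B3LYP-D3(BJ)/def2-SVP to M06-2X/def2-TZVP//B3LYP-D3(BJ)/def2-SVP raises the barrier, counted from the minimum at the reactant end of the path, by 1.1 kcal/mol. The two minima are separated by a 16.8 kcal/mol reaction energy in electronic energy between the minima at the two ends of the path at M06-2X/def2-TZVP//B3LYP-D3(BJ)/def2-SVP in the gas phase.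

What does the remaining level give for the methoxy shift? The step then carries a barrier of 69.9 kcal/mol in electronic energy above the minimum at the reactant end of the path at ωB97M-V/def2-TZVP//B3LYP-D3(BJ)/def2-SVP in the gas phase, and the energy between the two ends of the path is a 16.2 kcal/mol reaction energy in electronic energy between the minima at the two ends of the path at ωB97M-V/def2-TZVP//B3LYP-D3(BJ)/def2-SVP in the gas phase. In electronic energy in the gas phase, the change from B3LYP-D3(BJ)/def2-SVP to ωB97M-V/def2-TZVP//B3LYP-D3(BJ)/def2-SVP lowers the barrier, counted from the minimum at the reactant end of the path, by 3.0 kcal/mol.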